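The step under discussion is drawn as `COC(=O)[C:2](=[CH2:9])[CH2:7][O:8][C:4]#[N:5]>>COC(=O)[C:2]([CH2:9][N:5]=[C:4]=[O:8])=[CH2:7]`. Its reactant holds one alkene, between C2 and C9, and C9 is a methylene end that bears two hydrogens and nothing else. C2, the inner alkene carbon, carries the methyl ester group, and its remaining neighbour is C7, a methylene carbon. C7 holds O8, and O8 holds the cyano group, whose carbon is C4 and whose nitrogen is N5. The ester group thus stands in the middle of the three carbons C7, C2 and C9, on neither of the two carbons where a bond to oxygen or nitrogen changes. The nitrogen N5 lies at the outer end of the cyanate group, bonded to C4 alone, and C9 lies at the open end of the alkene. In the product N5 is bonded to C9 and C7 has lost its oxygen, so the cyanate group on C7 has given way to an isocyanate group on C9. Read as bonds, N5-C9 forms and O8-C7 breaks: one bond forms, one breaks. Around them the remaining bonds shift: C7-C2 rises to a double bond and C2-C9 drops to a single bond, which moves the alkene to the other side of C2. C4-O8 rises to a double bond, and N5-C4, a triple bond as drawn in the reactant, drops to a double bond, with C4 between N5 and O8 on both sides of the arrow. At the saddle point the reacting atoms form a ring of six atoms: C2, C9, N5, C4, O8 and C7.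

No structure was relaxed in a solvent: each number there rests on single points at the gas-phase geometries and is set against the gas phase; energies are electronic, at B3LYP-D3(BJ)/def2-SVP, the barrier counted from the minimum at the reactant end of the path; 0.5 kcal/mol or less counts as about the same. The calculation finds a barrier of 15.3 kcal/mol in the gas phase. The methyl ester group stays on C2 at both ends of the step. Acetonitrile lowers the barrier by 0.2 kcal/mol in the conductor-like model and lowers it by 0.8 kcal/mol in SMD: the first counts as about the same as in the gas phase. Toluene lowers the barrier by 0.1 kcal/mol in the conductor-like model and lowers it by 0.6 kcal/mol in SMD: the first counts as about the same as in the gas phase. Between the two solvents in the conductor-like model the barrier differs by 0.1 kcal/mol, which counts as about the same. The charges are IAO charges. The labelled atoms are C2, C4, N5, C7, O8 and C9 as drawn, the alkene carbons, the methylene carbon C7 and the three atoms of the cyanate group, and at them N5-C9 forms, O8-C7 breaks, C4-O8 and C7-C2 each rise to a double bond, C2-C9 drops to a single bond and N5-C4 drops from a triple to a double bond. Signs aside, the labelled atoms bear 0.20 e more charge at the transition state than at the reactant end of the path. Of every 100 steps computed alike whose labelled atoms bear over 0.10 e more charge, signs aside, at the transition state, acetonitrile in the conductor-like model lowers the barrier in 64, leaves it about the same in 20 and raises it in 16: this step is one of the 20 with about the same barrier; in SMD acetonitrile lowers this step's barrier.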